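`COC(=O)C1CC[C:7](=[O+:9][O-:6])CC1`

I start with what is drawn. C7 is a ring carbon, and its two ring neighbours are methylene groups. It carries no hydrogen. On its third side stands O9, joined to it by a double bond, and O9 carries O6 as the outer oxygen. O9 bears the formal plus charge, O6 the formal minus charge. Across the ring from C7 stands the carbon with the ester group, and two methylene groups lie between them on either way round. Now the step as drawn: `COC(=O)C1CC[C:7](=[O+:9][O-:6])CC1>>COC(=O)C1CC[C:7]2(CC1)[O:9][O:6]2`. As drawn, from left to right, this step is a closure of a carbonyl oxide to a dioxirane.

The carbon ring has six members on both sides. The right side holds a second ring, with three members: one carbon and two oxygens. The two rings share one atom.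

Now the bonds. C7-O6 forms. C7-O9 drops to a single bond. C7 goes from three neighbours to four, and O6 goes from one neighbour to two. O9 keeps its two neighbours. Both formal charges are gone on the right. The ester group is drawn alike on both sides, and so are the methylene groups. One molecule goes in and one comes out, so I have one step to follow and one new bond to watch, C7-O6.

Now I need numbers. For the energies, the level is B3LYP-D3(BJ)/def2-SVP in the gas phase, the energies are given in electronic energy and a barrier is counted from the minimum at the reactant end of the path, unless something else is named. For the bonds, the bond orders are of Wiberg's kind, in the IAO basis.

Where does the transition state lie? 3% of the stretch of the path in which the bonds change lies before the transition state. Judged by how far the bond change has come at the transition state, 7% (under 40% early, over 60% late), the transition state is early; the per cent of the stretch says where it lies on the way, which is another measure. The path has a single stage. How high is it? The calculation gives a 22.0 kcal/mol barrier at B3LYP-D3(BJ)/def2-SVP in the gas phase, in electronic energy, above the minimum at the reactant end of the path. Beside it stands a 19.3 kcal/mol barrier at ωB97M-V/def2-TZVP//B3LYP-D3(BJ)/def2-SVP in the gas phase, in electronic energy, above the minimum at the reactant end of the path.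

I walk the path now and keep my eyes on C7 and O6. What length and bond order does C7-O6 have at the next point I pick? 27% into the stretch of the path in which the bonds change, the electronic energy at B3LYP-D3(BJ)/def2-SVP in the gas phase stands at 19.1 kcal/mol above the minimum at the reactant end of the path; C7-O6 is 1.89 Å long (bond order 0.52). I stay with the same two atoms, C7 and O6. And at the next point I take, what do they show? 74% into that stretch the energy stands at -0.4 kcal/mol; C7-O6 is 1.60 Å long (bond order 0.80). At 74% of that stretch the path is not yet at its end: the energy there lies 20.7 kcal/mol above the minimum at the product end of the path. The step comes out with a -21.1 kcal/mol reaction energy at B3LYP-D3(BJ)/def2-SVP in the gas phase, in electronic energy, between the minima at the two ends of the path.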